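Seeing `COC(=O)[C:3]#[N+:5][N-:2]C.COCC[C:1]#[CH:7]>>COCC[c:1]1[c:3](C(=O)OC)[n:5][n:2](C)[cH:7]1`, the forecaster pictured the three atoms C3, N5 and N2 adding across a triple bond. The step drawn here, read from left to right, is a 1,3-dipolar cycloaddition of a nitrile imine to an alkyne. Partner A is `C[N-:2][N+:5]#[C:3]C(=O)OC`, which bears N2, C3 and N5, and partner B is `[CH:7]#[C:1]CCOC`, which bears C1 and C7. In the drawing, C3 carries the ester group and N2 the methyl group. C1 carries the methoxyethyl chain and C7 a hydrogen. C3-C1 and N2-C7 form, and a five-membered ring closes that holds C1, C3, N5, N2 and C7.

What has to be known about this step, and what could structures alone say of it? Start with the height of the climb. The forecaster reasoned that the ester group made the three-atom unit reactive and electron-poor. The methoxyethyl chain was thought to be too remote to do more than donate mildly. Such a pairing should give a barrier below that of two unactivated partners.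

Next, the distances at the saddle point. The forecaster expected C3-C1 to be clearly the shorter of the two. C1 was thought to be the better site for partial positive or radical character. N2 should be held back by its methyl group and by lone-pair repulsion, and N2-C7 should still be long.

Then the look of the saddle point. Such a barrier and a strongly exothermic outcome should leave the transition state resembling the reactants, with both bonds distant from their final lengths. The forecaster concluded that the transition state would be early.

What must be fixed before any energy can mean something? Here the level is ωB97M-V/def2-TZVP//B3LYP-D3(BJ)/def2-SVP in the gas phase, energies are told in electronic energy and a barrier is measured from the complex of the two partners, save where something else is named. For the two ends of the path the calculation arrives at a reaction energy that comes to -109.2 kcal/mol between the minima at the two ends of the path, in electronic energy at ωB97M-V/def2-TZVP//B3LYP-D3(BJ)/def2-SVP in the gas phase. And the climb from the complex? On the geometries optimised at B3LYP-D3(BJ)/def2-SVP, the saddle point's and those of the minima on both sides, the barrier in electronic energy above the complex of the two partners in the gas phase comes to 11.7 kcal/mol at B3LYP-D3(BJ)/def2-SVP, 11.7 kcal/mol at B3LYP/6-31G(d), 14.2 kcal/mol at M06-2X/6-311+G(d,p), 11.2 kcal/mol at PBE0-D3(BJ)/def2-TZVP and 13.4 kcal/mol at ωB97M-V/def2-TZVP. The blind forecast of 11.0 kcal/mol for the barrier in electronic energy above the complex of the two partners at ωB97M-V/def2-TZVP//B3LYP-D3(BJ)/def2-SVP in the gas phase turned out 2.4 kcal/mol too low.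

How long is each new bond at the saddle point? The path runs to C3-C1 measuring 1.43 Å at the product end of the path, and the optimised saddle point shows C3-C1 measuring 2.32 Å at the transition state. The forecast of 2.20 Å for C3-C1 turned out 0.12 Å too short, which counts as a hit. For the partner bond, the path runs to N2-C7 measuring 1.37 Å at the product end of the path, and the same saddle point shows N2-C7 measuring 2.43 Å at the transition state. The forecast of 2.55 Å for N2-C7 turned out 0.12 Å too long, which counts as a hit.

Which frontier pairing stands closer across the two partners? The gap from the HOMO of partner B to the LUMO of partner A at B3LYP-D3(BJ)/def2-SVP, 5.7 eV, is smaller than the gap from the HOMO of partner A to the LUMO of partner B at B3LYP-D3(BJ)/def2-SVP, 7.6 eV.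

Lengths alone leave open how much bonding exists at the saddle point, and a convention has to come in here: bond orders are Wiberg bond orders in the IAO basis and charges are IAO charges, at B3LYP-D3(BJ)/def2-SVP. The computed structure has C3-C1 with a bond order of 0.23 at the transition state and N2-C7 with a bond order of 0.18. The bonds of the old framework stand beside them, with N5-N2 with a bond order of 1.54, C3-N5 with a bond order of 1.98 and C1-C7 with a bond order of 2.63.

How far have the new bonds come on their way to the product? C3-C1 stands at 18% of its change in bond order, and N2-C7 stands at 14% of its change in bond order. On average the two forming bonds stand at 16% of their change in bond order. Is the path one event or several? Along the path the bonds change in one stage. How do the two new bonds compare? At the transition state, C3-C1 and N2-C7 are about equally far along, with a synchronicity of 0.90 at the transition state. What remains is the place of the saddle point on the path. The blind forecast that the transition state would be early holds: the saddle point is early.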